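The bonds that have to be made and broken are named by the atom labels of the reaction `CCOC(=O)[C:7]1=[CH:5][C@H:11]2[CH2:6][CH2:3][C@@H:4]1[C:1](C#N)=[C:10]2C#N>>CCOC(=O)[c:7]1[cH:5][cH:11][c:10](C#N)[c:1](C#N)[cH:4]1.[CH2:6]=[CH2:3]`. The step drawn here, read from left to right, is a retro-Diels-Alder loss of an alkene from a bicyclooctadiene to an arene. The reactant is a bicyclic framework with two bridgehead carbons, C4 and C11, each bearing one hydrogen. Three bridges of two carbons join these bridgeheads. One bridge is a pair of methylene groups, with C3 bonded to C4 and C6 bonded to C11. The second bridge is the drawn double bond C5-C7: C7 is bonded to C4 and bears the ethyl ester group, while C5 is bonded to C11 and bears one hydrogen. The third bridge is the drawn double bond C1-C10: C1 is bonded to C4, C10 is bonded to C11, and each bears a cyano group. Any two of the bridges, with the bridgeheads, make up a six-membered ring. Two bonds break, C11-C6 and C4-C3, and these are the two single bonds that tie the methylene pair to the bridgeheads. C3-C6 rises to a double bond, and the pair becomes ethene, `C=C`. C11-C5, C11-C10, C7-C4 and C4-C1, drawn as single bonds in the reactant, gain double-bond character. C5-C7 and C1-C10, drawn as double bonds in the reactant, become bonds of the ring that remains. New in the other product, `CCOC(=O)[c:7]1[cH:5][cH:11][c:10](C#N)[c:1](C#N)[cH:4]1`, is a benzene ring made up of C7, C5, C11, C10, C1 and C4: C7 bears the ester group, C1 and C10 bear the cyano groups, and C4, C5 and C11 each bear one hydrogen. In this class one molecule passes through the saddle point; level, geometries and harmonic frequencies: B3LYP-D3(BJ)/def2-SVP, gas phase; both barriers count from the reactant at its lowest located minimum. Zero-point energy is what a molecule's vibrations keep at absolute zero; a barrier takes in its change from starting point to saddle point. The barrier goes from 30.5 kcal/mol in electronic energy to 27.6 kcal/mol with zero-point energy: by -2.9 kcal/mol. 113 reactions of the class are counted: their median correction is -2.7 kcal/mol, and four of five run from -3.0 kcal/mol to -2.5 kcal/mol. A margin of 0.3 kcal/mol around the electronic barrier less 2.7 kcal/mol took in at least four in five of these reactions: keep it for a further reaction. What the median correction gives here, 27.8 kcal/mol, misses the computed 27.6 kcal/mol by 0.2 kcal/mol: inside the margin.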